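`C[C:6](C)([O:5]O)[C:8](O)=[O:7]`

Both members carry the same skeleton: C6 bears two methyl groups and the hydroperoxy group through O5, and it is joined to the carbonyl carbon C8, whose carbonyl oxygen is O7. The hydroxy member is `C[C:6](C)([O:5]O)[C:8](=[O:7])O`, the hydrogen member `C[C:6](C)([CH:8]=[O:7])[O:5]O`. The group that varies sits directly on C8, an atom that takes on a new bond in the step. As drawn, `C[C:6](C)([O:5]O)[C:8](O)=[O:7]>>C[C:6]1(C)[O:7][C:8]1(O)[O:5]O`, C8-O5 forms, C6-O7 forms and C6-O5 breaks, and a three-membered ring of two carbons and one oxygen results, with the hydroperoxy group moved across to the former carbonyl carbon. The hydrogen member does the same: `C[C:6](C)([O:5]O)[CH:8]=[O:7]>>C[C:6]1(C)[O:7][C@@H:8]1[O:5]O`.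

What should the exchange of hydrogen for hydroxy do? The forecaster reasoned that the carbonyl unit would act as the donor toward C6 and would carry positive charge as O7 closes in. It argued that a hydroxy lone pair should make O7 more willing to bond, and that any cationic character at C8 would be spread over two oxygens. The aldehyde hydrogen was thought to offer none of this. The forecaster expected a fully substituted ring carbon and a lowered starting point to take back part of that advantage. It therefore expected the hydroxy member to have the lower barrier, by a moderate margin.

For the energies that follow, barriers are counted from the minimum at the reactant end of the path; unless something else is named they are given in electronic energy, in the gas phase, at ωB97M-V/def2-TZVP//B3LYP-D3(BJ)/def2-SVP. On the ordering of the two members: the blind forecast that the hydroxy member would have the lower barrier does not hold: the barrier in electronic energy above the minimum at the reactant end of the path at ωB97M-V/def2-TZVP//B3LYP-D3(BJ)/def2-SVP in the gas phase for the hydrogen member, 61.5 kcal/mol, is lower than that for the hydroxy member, 68.3 kcal/mol. The blind forecast of 4.0 kcal/mol for the gap by which the hydroxy member would lie below the other, both barriers taken in electronic energy above the minimum at the reactant end of the path at ωB97M-V/def2-TZVP//B3LYP-D3(BJ)/def2-SVP in the gas phase, came out 10.8 kcal/mol too large. Set side by side, the barrier in electronic energy above the minimum at the reactant end of the path at ωB97M-V/def2-TZVP//B3LYP-D3(BJ)/def2-SVP in the gas phase of the hydroxy member lies 6.8 kcal/mol above that of the hydrogen member.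

The transition states come next; in each the reacting atoms form a ring of four atoms. For what is said of bond progress, bond orders are Wiberg bond orders in the IAO basis, at B3LYP-D3(BJ)/def2-SVP. The varied group stands on C8. The bond to ask about at the outset is C8-O5, set against the other forming bond. In the optimised saddle point, C6-O7 at the transition state of the hydroxy member, 2.26 Å, is longer than C8-O5, 1.52 Å, and at the transition state of the hydroxy member, C6-O7 is less advanced than C8-O5. The breaking bond is taken against the same partner: C6-O5 at the transition state of the hydroxy member, 2.35 Å, is longer than C6-O7, 2.26 Å, and at the transition state of the hydroxy member, C6-O7 is less advanced than C6-O5. Turning to the hydrogen member, C8-O5 at the transition state of the hydrogen member, 1.52 Å, is shorter than C6-O7, 2.26 Å, and at the transition state of the hydrogen member, C6-O5 is further along than C6-O7. Across the pair, the two members are about the same in the C8-O5 distance, the C6-O7 distance, the C6-O5 distance, the share of its change in bond order that C8-O5 has made, the share of its change in bond order that C6-O7 has made and the share of its change in bond order that C6-O5 has made, all at the transition state. As to position along the path, the transition state is late in both members.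

Where the step ends is the remaining quantity available for both members: the reaction energy in electronic energy between the minima at the two ends of the path at ωB97M-V/def2-TZVP//B3LYP-D3(BJ)/def2-SVP in the gas phase for the hydroxy member, 34.5 kcal/mol, is higher than that for the hydrogen member, 18.6 kcal/mol.

A second pair of barriers closes the account. The calculation finds a barrier for the hydroxy member of 65.0 kcal/mol in electronic energy above the minimum at the reactant end of the path at B3LYP-D3(BJ)/def2-SVP in the gas phase. Its counterpart is a barrier for the hydrogen member of 57.3 kcal/mol in electronic energy above the minimum at the reactant end of the path at B3LYP-D3(BJ)/def2-SVP in the gas phase.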